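Which bonds have to be made and broken, and between which labelled atoms, when you read `CC(C)O[C:4]1=[CH:2][CH2:6][S:7][CH:9]=[CH:5]1>>CC(C)O/[C:4]([CH:2]=[CH2:6])=[CH:5]/[CH:9]=[S:7]` from left to right? The step drawn here, read from left to right, is a six-electron ring opening of a 2H-thiopyran, in which the bond from sulfur to the saturated ring carbon breaks, to an open-chain thiocarbonyl compound with a cis middle double bond. You count one bond lost, S7-C6, and you find no new bond between atoms that were apart: every pair of atoms joined on the right is joined on the left too. What, then, is the molecule on the left? It is a ring of six atoms, five carbons and one sulfur, with two double bonds. Where do those two lie? They are C2-C4 and C5-C9. S7 has two neighbours here, C6 and C9. C6 carries two hydrogens, while C2, C5 and C9 carry one each, and C4 carries the isopropoxy group through its oxygen. And the molecule on the right? It is an open chain of five carbons, with a methylene end at C6 and sulfur at the far end, bonded to C9 alone. C4, with its isopropoxy group, is the middle carbon of the five. How do the double bonds change places? C2-C4 drops to a single bond, and C5-C9 drops to a single bond. C6-C2 rises to a double bond, C4-C5 rises to a double bond, and S7-C9 rises to a double bond. Reaction energies are differences between the reactant and the product, each at its lowest located minimum; the geometries come from B3LYP-D3(BJ)/def2-SVP and stay the same at both levels; the energies are electronic, in the gas phase. For this step the calculation gives a reaction energy of 13.4 kcal/mol at M06-2X/def2-TZVP and of 14.7 kcal/mol at ωB97M-V/def2-TZVP: a shift of +1.3 kcal/mol. For this class (290 counted steps), the median shift is +1.4 kcal/mol and eight of ten fall between +0.8 kcal/mol and +1.7 kcal/mol; among those counted, this step lies inside that span. As to a further step of the class, add 1.4 kcal/mol to its reaction energy at M06-2X/def2-TZVP to estimate the one at ωB97M-V/def2-TZVP, usually to within 0.6 kcal/mol, that span's farthest reach from its median; the margin tells how well the one level can stand in for the other in this class, not how accurate either is. For this step the rule yields 13.4 kcal/mol plus 1.4 kcal/mol, that is 14.8 kcal/mol, where ωB97M-V/def2-TZVP gives 14.7 kcal/mol; the difference, 0.1 kcal/mol, is inside the margin.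

How often such an estimate holds was counted on some computed cases of the class; for further cases it may hold less often.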